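What sits on the atoms that react? The reaction as drawn is `CC(=O)[C:4]([CH:1]=[CH2:7])=[CH2:9].FC[CH:8]=[O:5]>>CC(=O)[C:4]1=[CH:1][CH2:7][O:5][C@H:8](CF)[CH2:9]1`. In the first molecule, C4 carries an acetyl group, and it stands between the two alkene units that end in the methylene carbons C7 and C9. In the second molecule, C8 is an aldehyde carbon, doubly bonded to O5, and it carries a fluoromethyl group. As drawn, from left to right, this step is a hetero-Diels-Alder reaction of a diene with a heterodienophile.

Which bonds have to change? C9-C8 and C7-O5 form, so a ring of six atoms closes through C4, C1, C7, O5, C8 and C9. In the drawn product C4-C1 rises to a double bond, while C9-C4, C1-C7 and C8-O5 each drop to a single bond. The saddle point on this path is endo.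

What should the climb cost, judged from these structures alone? The forecaster reasoned that the acetyl group on C4 would lower the frontier orbitals of the diene and hurt the match with an electron-poor carbonyl partner. It reasoned that the fluoromethyl group on C8 would make that carbon more electrophilic and help a little. The forecaster judged that a strong carbonyl pi bond with no catalyst would make the reaction sluggish. The forecaster expected a barrier above that of an all-carbon cycloaddition. And the energy of the whole step? The forecaster reasoned that the strong carbon-oxygen double bond would shrink the gain relative to a carbon-only cycloaddition. It expected the conjugation of the acetyl group with the C4-C1 double bond of the product to make up part of the lost diene conjugation. The forecaster expected a moderately exothermic reaction.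

Before any figure can answer this, the figure itself has to be defined: unless the sentence names something else, read every energy as electronic energy at ωB97M-V/def2-TZVP on geometries from B3LYP-D3(BJ)/def2-SVP in the gas phase and every barrier as measured from the separated molecules. How high, then, is the saddle point? The calculation finds an 18.9 kcal/mol barrier in electronic energy above the separated molecules at ωB97M-V/def2-TZVP//B3LYP-D3(BJ)/def2-SVP in the gas phase. The blind forecast of 27.0 kcal/mol for the barrier in electronic energy above the separated molecules at ωB97M-V/def2-TZVP//B3LYP-D3(BJ)/def2-SVP in the gas phase came out 8.1 kcal/mol too high.

How far does that figure depend on the method used for the energy? One set of structures, the saddle point and the minima on both sides as optimised at B3LYP-D3(BJ)/def2-SVP, gives a barrier in electronic energy above the separated molecules in the gas phase of 11.5 kcal/mol at B3LYP-D3(BJ)/def2-SVP, 17.1 kcal/mol at M06-2X/6-311+G(d,p), 13.9 kcal/mol at M06-2X/6-31G(d), 9.7 kcal/mol at PBE0-D3(BJ)/def2-SVP and 18.9 kcal/mol at ωB97M-V/def2-TZVP. What does each change of method do, counted from the geometry's own level? In electronic energy in the gas phase, the change from B3LYP-D3(BJ)/def2-SVP to M06-2X/6-31G(d)//B3LYP-D3(BJ)/def2-SVP raises the barrier, counted from the separated molecules, by 2.4 kcal/mol. Over the same structures, in electronic energy in the gas phase, the change from B3LYP-D3(BJ)/def2-SVP to M06-2X/6-311+G(d,p)//B3LYP-D3(BJ)/def2-SVP raises the barrier, counted from the separated molecules, by 5.6 kcal/mol. Then, in electronic energy in the gas phase, the change from B3LYP-D3(BJ)/def2-SVP to PBE0-D3(BJ)/def2-SVP//B3LYP-D3(BJ)/def2-SVP lowers the barrier, counted from the separated molecules, by 1.8 kcal/mol.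

Where does the step lead? The geometry's own level gives a reaction energy that comes to -24.3 kcal/mol in electronic energy between the minima at the two ends of the path at B3LYP-D3(BJ)/def2-SVP in the gas phase. The same path has a reaction energy that comes to -25.5 kcal/mol in electronic energy between the minima at the two ends of the path at ωB97M-V/def2-TZVP//B3LYP-D3(BJ)/def2-SVP in the gas phase. The separated species have a reaction energy that comes to -34.8 kcal/mol in electronic energy between the separate, relaxed molecules of the two sides at ωB97M-V/def2-TZVP//B3LYP-D3(BJ)/def2-SVP in the gas phase. The blind forecast of -18.0 kcal/mol for the reaction energy in electronic energy between the separate, relaxed molecules of the two sides at ωB97M-V/def2-TZVP//B3LYP-D3(BJ)/def2-SVP in the gas phase came out 16.8 kcal/mol too high.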